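Here is the step: `[Pd:4]([Cl:1])([CH2:3][CH2:6]c1ccc(CN/C(=C(\C#N)C(OC[C@H]2CCCO2)=O)SC)cn1)<-[P:5](C(C)(C)C)(c1c(-c2ccccc2)cccc1)C(C)(C)C>>[PdH:4]<-1(<-[CH2:3]=[CH:6]1c1ccc(CN/C(=C(/C(OC[C@@H]2OCCC2)=O)C#N)SC)cn1)(<-[P:5](c1c(cccc1)-c1ccccc1)(C(C)(C)C)C(C)(C)C)[Cl:1]`. From the tetrahydrofuran ring at one end, the walk passes the ester, an alkene carbon bearing the cyano group, its partner carrying the thioether and the amine nitrogen, then a methylene and the pyridine ring, whose carbon beside the ring nitrogen bonds C6; C6 bonds C3, and C3 bonds Pd4. What happens here is the loss of a beta hydrogen from a palladium alkyl to the metal. In the starting complex Pd4 carries a biphenylyl di-tert-butylphosphine and chloride. Both energies and geometries were computed with a neural network potential named OrbMol v2. At the start H6 and C6 are held by Pd4 in an agostic contact that is not drawn. This is a single step of the cycle, from a complex taken as formed. As drawn, Pd4-H6 forms, and C6-H6 breaks; C6 joins Pd4 as part of the bound alkene.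

A forecaster was given the drawing, the type of step and a note on the start, and no number. It reasoned that the start was already held side-on, with the C6-H6 bond stretched, and that swinging H6 onto the metal while C6 and C3 rotated towards a side-on alkene left little to do, so the barrier should be small. It took the phosphine, with its tert-butyl groups and biphenyl arm, to keep an open site at the metal. It judged that the pyridyl ring on C6 activated that hydrogen, as a benzylic position would, and conjugated with the growing double bond, while the distant cyano ester and thioether chain played almost no part. It welcomed H6 arriving opposite chloride and the alkene opposite P5, which avoided hydride facing phosphine. Even so, it reckoned that giving up a strong carbon-hydrogen bond and the metal-alkyl bond for a weaker metal-hydrogen bond left the step slightly uphill, ending close to the saddle point in height. It placed that saddle point late, with the palladium-hydrogen bond almost formed and the carbon-hydrogen bond largely broken.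

OrbMol v2 aims to copy ωB97M-V/def2-TZVPD, and a small network trained at this level on like steps corrected the electronic energies. At the start C3 stands across Pd4 from P5, at the end the former H6 from Cl1; forms with the ligands rearranged were not computed. Counting starts at the starting minimum, with gas-phase electronic energy, except where stated. The step has an activation barrier of 1.7 kcal/mol in electronic energy. One starting conformer stands behind the barrier. On the barrier in electronic energy the forecaster said 5.0 kcal/mol, which is 3.3 kcal/mol too high. The second minimum sits 2.9 kcal/mol below the first in electronic energy. The forecast of 2.5 kcal/mol for the end minus the start in electronic energy came out 5.4 kcal/mol too high. One barrier of the step, forward or back, is near the error of the method. The correction enters the electronic energy only, and the thermal terms are the potential's own. Alongside it stands a free energy barrier of 1.3 kcal/mol at 298 K and one atmosphere (Grimme's treatment of low modes). In free energy at 298 K, the end minus the start is -2.9 kcal/mol. Electronic energies contain no zero-point energy, while a hydrogen moves in this step.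

C6-H6 passes from 1.22 Å in the reactant form to 1.61 Å in the transition structure. On C6-H6 at the transition state the forecaster named 1.50 Å, which is 0.11 Å too short. At the transition state Pd4-H6 is 1.55 Å, in the product form 1.52 Å. For Pd4-H6 at the saddle point the guess came to 1.60 Å, 0.05 Å too long. Pd4-C6 goes from 2.29 Å in the reactant form to 2.26 Å at the transition state. Pd4-C3 is 2.13 Å at the saddle, against 2.01 Å in the reactant form and 2.33 Å in the product form. C3-C6 moves from 1.47 Å through 1.40 Å at the saddle to 1.35 Å. Pd4-P5 moves from 2.42 Å in the reactant form to 2.35 Å at the transition state and to 2.28 Å in the product form. At the transition state Pd4-Cl1 stands at 2.40 Å; it is 2.35 Å in the reactant form and 2.43 Å in the product form. The angle C6-H6-Pd4 passes from 91° at the transition state to 72° in the product form.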